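Three atoms carry the change in `C[C:5](=[O:8])[SiH2:2]c1ccc(Cl)cc1>>C[C:5][O:8][SiH2:2]c1ccc(Cl)cc1`: the carbonyl carbon C5, its oxygen O8 and the silicon atom Si2, and the groups on each can be read straight off the drawing. C5 bears a methyl group, is double-bonded to O8 and is single-bonded to Si2. Si2 bears two hydrogens and a para-chlorophenyl group besides C5. O8 has C5 as its sole neighbour in the reactant. The chlorine stands on the benzene ring, on the carbon opposite the one attached to silicon. As drawn, from left to right, this step is a 1,2-shift of silicon from carbon to oxygen in an acylsilane. One bond forms and one breaks: Si2-O8 forms and Si2-C5 breaks. In the same step C5-O8 drops to a single bond. Si2 carries its two hydrogens and its ring with it, and the methyl group stays on C5. No bond of the ring, of the methyl group or to the hydrogens on Si2 stands among those that change. In the product, C5 has two neighbours, the methyl carbon and O8, and carries no hydrogen. O8 now has two neighbours, C5 and Si2, and stands between carbon and silicon. Si2 has four neighbours at both ends of the step: the two hydrogens, the ring carbon, and C5 in the reactant or O8 in the product. Counted as drawn, the bonds at C5 go from four to two, those at O8 stay at two, and those at Si2 stay at four. Reactant and product hold the same atoms and are isomers, and each is drawn with zero formal charge. The chain of heavy atoms from the methyl carbon runs through C5 to Si2 in the reactant and through C5 and O8 to Si2 in the product, with the ring at its end in both. A path traced down from the saddle point joins these two structures, and along it the two bonds at silicon make their changes in bond order. How far a bond has come means the share that it has made of its change in Wiberg bond order between the path's two ends; energies are electronic, at B3LYP-D3(BJ)/def2-SVP, in the gas phase, counted from the minimum at the reactant end of the path. This step's barrier is 34.8 kcal/mol and its reaction energy +32.7 kcal/mol. The saddle point has Si2-O8 at 1.81 Å (bond order 0.48) and Si2-C5 at 2.10 Å (bond order 0.41). The 50 steps of its class, computed alike, have a median of 56% for how far the two forming and breaking bonds have come at the saddle point, and eight of ten lie between 50% and 62%; here it is 64% on the mean: this step lies over the upper end of that span. Up to a reaction energy of +32.5 kcal/mol, their median, these steps make up the less uphill half, with saddle points at a median of 51%; the other half at 58%: in this class the bonds have come less far at the saddle points of the less uphill steps; this step is of the more uphill half. The 154 classes computed alike, cut in three by their median reaction energies: in the most downhill third (-108.0 kcal/mol to -35.0 kcal/mol) the classes' saddle points lie at a median of 26%, in the middle third at 39%, in the third at the uphill end (-10.0 kcal/mol to +38.3 kcal/mol) at 51%; this step's class, at +32.5 kcal/mol, is of the last third; for related steps textbooks know this direction, the more downhill the earlier the saddle point, as the Hammond postulate. In this step's class the bonds have come within 6 points of the class's median in eight of ten or more of the steps: so much to allow for on a next step of the class; less far the less uphill that next step is. With the geometries unchanged, a better level, ωB97M-V/def2-TZVP, gives this step a barrier of 27.1 kcal/mol and a reaction energy of +25.9 kcal/mol. At ωB97M-V/def2-TZVP the median reaction energy for this step's class would be about +26 kcal/mol in place of +32.5 kcal/mol.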